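Question: for the rearrangement `C[C:8]1(C)O[C:2]1(O)[O:3][C:4](=O)O>>C[C:8](C)(O[C:2](O)=[O:3])[C:4](=O)O`, what could be foreseen from the structures alone about the barrier and the saddle point, and how does each guess compare with the calculation?

The forecaster could see the two drawn structures, the list of bonds that change, the level of theory and the medium. It could see no energy, no length and no bond order of the calculation.

The structures themselves say this much. In the reactant `C[C:8]1(C)O[C:2]1(O)[O:3][C:4](=O)O`, C8 bears two methyl groups and shares a three-membered ring with C2 and an oxygen atom. C2 also bears a hydroxyl group and O3, and O3 is bonded to C4, a carbon with one doubly bonded oxygen and one hydroxyl group. In the product `C[C:8](C)(O[C:2](=[O:3])O)[C:4](=O)O` the three-membered ring is gone. C8-C2 breaks, C4-O3 breaks, C8-C4 forms, and C2-O3 rises to a double bond. The four atoms C8, C2, O3 and C4 make up a ring of four atoms at the transition state.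

Now the reasoning from the structures. The forecaster reasoned that the two methyl groups would stabilise positive charge building at the ring carbon that bears them. It reasoned that the three oxygens around the other ring carbon would stabilise that carbon as it turned toward a carbonyl group. The forecaster expected the opening of the small ring and the new carbonyl group to give a strong driving force. Against that, the forecaster thought a four-centre arrangement with a migrating acyl-type carbon would be geometrically awkward, with orbitals that could not align well. From these two sides it guessed a barrier of some height but not an extreme one. The forecaster judged that the need to break two bonds would keep the transition state central. It expected the breaking ring bond to be stretched and the forming carbon-carbon bond to be somewhat longer than that.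

Next, the geometry of the calculation. The saddle point shows lengths of 1.94 Å for C8-C2 and 1.47 Å for C4-O3 and 2.18 Å for C8-C4 at the transition state. For what follows, bond orders are Wiberg bond orders in the IAO basis and charges are IAO charges, at B3LYP-D3(BJ)/def2-SVP on the data set's geometries. The calculation gives a bond order of 0.31 for C8-C2 at the transition state and a bond order of 0.29 for C8-C4. The carbon-oxygen bond of the four-membered ring that breaks has a bond order of 0.76 for C4-O3, and its neighbour has a bond order of 1.11 for C2-O3. On how far each has changed: C8-C2 stands at 65% of its change in bond order, and C8-C4 stands at 33% of its change in bond order. For the third bond, C4-O3 stands at 25% of its change in bond order. At the transition state, C8-C2 is further along than C4-O3. On average the three forming and breaking bonds stand at 41% of their change in bond order at the transition state. The charges at the four ring atoms come out as C8 with a charge of 0.02 e, C2 with a charge of 0.69 e and C4 with a charge of 0.61 e, beside O3 with a charge of -0.35 e.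

Then the energies, for which a convention is needed: energies are given in electronic energy at B3LYP-D3/TZVP in the gas phase, unless something else is named, and a barrier is counted from the reactant as the data set optimised it on its own. Bond orders and charges are ours, at B3LYP-D3(BJ)/def2-SVP on the geometries of the RGD1 data set; the energies are that set's own, at B3LYP-D3/TZVP; the set assigned the saddle point to this reaction with a trained classifier, and it reports no path followed from it at a DFT level. The data set lists this step in the opposite direction: the side told here as the reactant is the one that it lists as the product, and the barrier told here is counted from the data set's own energies of the saddle point and of that side. The calculation gives a barrier in electronic energy at B3LYP-D3/TZVP in the gas phase (above the reactant as the data set optimised it on its own) that comes to 64.8 kcal/mol. Between the two sides it gives a reaction energy in electronic energy at B3LYP-D3/TZVP in the gas phase (between the molecules of the two sides, each as the data set optimised it on its own) that comes to -31.6 kcal/mol. For the way back it gives a reverse barrier of 96.4 kcal/mol in electronic energy at B3LYP-D3/TZVP in the gas phase (above the product as the data set optimised it on its own).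

The verdicts, item by item. On the breaking ring bond: the blind forecast of 2.10 Å for C8-C2 at the transition state is 0.16 Å longer than the calculated value. On the forming bond: the forecast of 2.20 Å for C8-C4 is 0.02 Å longer than the calculated value and counts as a hit. On the position of the saddle point: the blind forecast that the transition state would be central holds: the transition state is central. On the barrier: the blind forecast of 40.0 kcal/mol for the barrier in electronic energy at B3LYP-D3/TZVP in the gas phase (above the reactant as the data set optimised it on its own) lies 24.8 kcal/mol under the calculated value.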